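`[CH2:9]=[N+:3]=[N-:4].CO/[CH:6]=[CH:2]/[N+](=O)[O-]`

The bonds to make are C9-C6 and N4-C2, and both can be read off the drawing: `[CH2:9]=[N+:3]=[N-:4].CO/[CH:6]=[CH:2]/[N+](=O)[O-]>>CO[C@H:6]1[CH2:9][N:3]=[N:4][C@@H:2]1[N+](=O)[O-]`. The step drawn here, read from left to right, is a 1,3-dipolar cycloaddition of a diazo compound to an alkene.

The diazo partner is diazomethane, `[CH2:9]=[N+:3]=[N-:4]`. C9 is a methylene carbon with two hydrogens, double-bonded to N3, which carries the formal plus charge, and N3 is double-bonded to the end nitrogen N4, which carries the formal minus charge. The alkene partner, `CO/[CH:6]=[CH:2]/[N+](=O)[O-]`, is a two-carbon unit with one substituent at each end, drawn trans. C6 carries a methoxy group and one hydrogen; C2 carries a nitro group and one hydrogen.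

Pairing the ends is a matter of reading the labels: the methylene carbon C9 joins the methoxy-bearing C6, and the end nitrogen N4 joins the nitro-bearing C2. Those are the two bonds that form. No atom leaves either molecule, and nothing is split off. What gives way is drawn bond order: C9-N3 drops to a single bond, and C6-C2 drops to a single bond. The link between N3 and N4 is drawn as a double bond on both sides of the arrow. At the saddle point the reacting atoms C9, N3, N4, C2 and C6 form a ring of five atoms.

The product, `CO[C@H:6]1[CH2:9][N:3]=[N:4][C@@H:2]1[N+](=O)[O-]`, is a five-membered ring holding both nitrogens, N3 and N4 now uncharged, and C6 and C2 are new stereocentres, with the methoxy group on C6 and the nitro group on C2.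

Both barriers are electronic energies in the gas phase, counted from the separated molecules, on geometries from B3LYP-D3(BJ)/def2-SVP. From M06-2X/def2-TZVP to ωB97M-V/def2-TZVP this step's barrier goes from 14.9 kcal/mol to 14.4 kcal/mol: by -0.5 kcal/mol. The class's own record, 633 steps computed alike: a median move of -1.5 kcal/mol, eight of ten from -2.0 kcal/mol to -0.9 kcal/mol: this step lies over the upper end of that span. A next step of this class computed alike: its barrier at M06-2X/def2-TZVP plus the class's median, give or take 0.6 kcal/mol, is what to expect at ωB97M-V/def2-TZVP: it held in eight of ten or more of these steps. For this step the sum is 13.4 kcal/mol and the barrier at ωB97M-V/def2-TZVP 14.4 kcal/mol: 1.0 kcal/mol apart, outside the allowance.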